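The forecaster thought, on seeing the structures, that four bonds changing within one tight quadrilateral of atoms would cost a great deal of energy. The reaction is `C[CH:3](O)CC(N)(N)[C:2](=O)[OH:5]>>C[C:3]1(O)CC(N)(N)[C:2]1=O.[OH2:5]`. In the reactant `C[CH:3](O)CC(N)(N)[C:2](=O)[OH:5]`, C3 carries a methyl group, a hydroxyl group, a methylene group and H3, and C2 is the carbon of the carboxylic acid group, bonded to the hydroxyl oxygen O5. In the products, C3-C2 forms and closes a carbon ring of four atoms, O5-H3 forms, C3-H3 breaks and C2-O5 breaks. Water is the second product. The reacting atoms C3, H3, O5 and C2 make up a ring of four atoms at the transition state.

The forecaster reasoned that H3 is an ordinary aliphatic hydrogen, and that its removal would be strongly resisted. It reasoned that the hydroxyl group on C2 should leave poorly unless it receives a proton, and that the only proton on offer would be this same reluctant hydrogen. In the forecaster's view neither part of the transfer would help the other at the beginning. The forecaster judged that the carbon bearing the two amino groups would be too remote to stabilise any charge developing at C3 or C2, but it was mistaken to call that carbon remote from C2, since the two are directly bonded. The forecaster argued that the cost of closing the small ring would largely be paid at the transition state, because the carbon-carbon bond should be well advanced before the carbon-oxygen bond would release. From this the forecaster concluded that the transition state would be late, with C3-H3 expected to be substantially stretched and O5-H3 expected to be close to its final length. A very high barrier was expected.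

The geometry comes next. At the saddle point the calculation gives lengths of 2.14 Å for C3-C2 and 1.17 Å for O5-H3 and 1.55 Å for C3-H3 and 1.74 Å for C2-O5 at the transition state. To say how much bonding these distances carry, a convention is needed: the bond orders are of Wiberg's kind, in the IAO basis and the charges are IAO charges, at B3LYP-D3(BJ)/def2-SVP on the data set's geometries. For the two bonds to H3 the calculation gives a bond order of 0.29 for C3-H3 at the transition state and a bond order of 0.46 for O5-H3. For the two bonds to C2 it gives a bond order of 0.31 for C3-C2 and a bond order of 0.52 for C2-O5. The forecaster's guess that the carbon-carbon bond would be well advanced before the carbon-oxygen bond released does not hold. Expressed as shares of each bond's change: C3-H3 has made 69% of its change in bond order, and C3-C2 has made 34% of its change in bond order. On these two bonds at C3: at the transition state, C3-H3 is further along than C3-C2. Across the whole quadrilateral, the four forming and breaking bonds have made 52% of their change in bond order on average at the transition state, and the calculation gives a synchronicity of 0.88 at the transition state. The charges on the transferred hydrogen and its acceptor come out as H3 with a charge of 0.31 e at the transition state and O5 with a charge of -0.57 e.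

The energies need their convention as well: barriers are counted from the reactant as the data set optimised it on its own; unless something else is named they are given in electronic energy, in the gas phase, at B3LYP-D3/TZVP. Bond orders and charges are ours, at B3LYP-D3(BJ)/def2-SVP on the geometries of the RGD1 data set; the energies are that set's own, at B3LYP-D3/TZVP; the set assigned the saddle point to this reaction with a trained classifier, and it reports no path followed from it at a DFT level. For the forward direction the calculation gives a barrier in electronic energy at B3LYP-D3/TZVP in the gas phase (above the reactant as the data set optimised it on its own) that comes to 87.5 kcal/mol. Between the two sides it gives a reaction energy of 36.9 kcal/mol in electronic energy at B3LYP-D3/TZVP in the gas phase (between the molecules of the two sides, each as the data set optimised it on its own). For the way back it gives a reverse barrier in electronic energy at B3LYP-D3/TZVP in the gas phase (above the separate products, each as the data set optimised it on its own) that comes to 50.6 kcal/mol.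

The verdicts can now be taken item by item. On the height of the barrier: the blind forecast of 82.0 kcal/mol for the barrier in electronic energy at B3LYP-D3/TZVP in the gas phase (above the reactant as the data set optimised it on its own) came out 5.5 kcal/mol too low. On the position of the saddle point: the blind forecast that the transition state would be late does not hold: the saddle point is central. On the forming bond to hydrogen: the blind forecast of 1.14 Å for O5-H3 at the transition state came out 0.03 Å too short, which counts as a hit. On the breaking bond to hydrogen: the forecast of 1.48 Å for C3-H3 came out 0.07 Å too short, which counts as a hit.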